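`N[O:8][CH3:3].C[C:9](C)=[NH:2]`

As drawn, the oxygen O8 of `N[O:8][CH3:3]` carries an amino group and the methyl carbon C3, and the carbon C9 of `C[C:9](C)=[NH:2]` carries two methyl groups and is doubly bonded to N2, which bears one hydrogen. The step written out is `N[O:8][CH3:3].C[C:9](C)=[NH:2]>>C[C:9](C)([NH:2][CH3:3])[O:8]N`. This step is classed by the bonds that change in it: a carbon-nitrogen bond forms, a carbon-oxygen bond forms, a carbon-oxygen bond breaks and a carbon-nitrogen double bond becomes a single bond; the other members are steps that start from two molecules, taken from a public data set and computed anew, that share this pattern. Membership goes by the changing bonds and by which of them share an atom, not by what else the molecules bear; the largest member has 10 non-hydrogen atoms. The molecule with O8 is the methyl ether of hydroxylamine, and the molecule with C9 is the imine of acetone. As drawn, all three molecules are neutral and open-chain. The methyl carbon C3 changes partner: C3-O8 breaks and C3-N2 forms, which places the methyl group on the imine nitrogen. O8-C9 forms at the imine carbon, and C9-N2 drops to a single bond. All four changing bonds lie among C3, O8, C9 and N2, and at the saddle point these reacting atoms form a ring of four atoms. In `C[C:9](C)([NH:2][CH3:3])[O:8]N`, C9 bears its two methyl groups, N2 and O8; N2 bears C3 and one hydrogen; and O8 bears C9 and the amino group. Both barriers are electronic energies in the gas phase, counted from the separated molecules, on geometries from B3LYP-D3(BJ)/def2-SVP. From M06-2X/def2-TZVP to ωB97M-V/def2-TZVP this step's barrier goes from 76.4 kcal/mol to 73.2 kcal/mol: by -3.2 kcal/mol. Among the 70 steps of its class computed alike the median move is -2.6 kcal/mol; between -3.7 kcal/mol and -1.7 kcal/mol lie eight of ten: this step lies inside that span. For a next step of this class computed alike, add the class's median to its barrier at M06-2X/def2-TZVP and allow 1.1 kcal/mol either way for the barrier at ωB97M-V/def2-TZVP: in the class itself that held for eight of ten or more of the steps. Left as it stands, this step's 76.4 kcal/mol at M06-2X/def2-TZVP lies 3.2 kcal/mol from its barrier at ωB97M-V/def2-TZVP; once the median is added the distance is 0.6 kcal/mol (the sum: 73.8 kcal/mol): within the allowance. This step is one of the 70 steps counted.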